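Problem as set: for `O=C1C2[CH2:8][N:6]([CH2:1]1)[CH2:3]2>>[H][H].O=C1[C@@H]2[C@H:8]([N:6]=[CH:1]1)[CH2:3]2`, how high is the barrier above the reactant, and how long are the five forming and breaking bonds H1-H8, C8-C3, C8-H8, N6-C3 and C1-H1 at the transition state? The convention for the answer is this.

The data set of Grambow, Pattanaik and Green reports no path followed down from this saddle point; it checked that the motion of the imaginary mode fits the bonds that change. The saddle point and the energies at B97-D3/def2-mSVP are the set's: electronic energies with zero-point energy in the gas phase, each side as the set optimised it, the molecules of a side together as one complex. Ours, at B3LYP-D3(BJ)/def2-SVP on the set's geometries, are the bond orders (Wiberg, IAO basis), the IAO charges and any energy named at that level.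

Solution. Read the structures. The reactant `O=C1[CH2:1][N:6]2[CH2:8]C1[CH2:3]2` is a bicyclic amino ketone in which N6 carries three carbons: C1, C3 and C8. C1 sits next to the carbonyl carbon and bears H1; C8 bears H8. On the product side there is a hydrogen molecule beside `O=C1[CH:1]=[N:6][C@@H:8]2[CH2:3][C@H]12`. So C1-H1 breaks, C8-H8 breaks and H1-H8 forms. In the skeleton N6-C3 breaks and C8-C3 forms, which closes a three-membered ring. C1-N6 rises to a double bond. The reacting atoms H1, C1, N6, C3, C8 and H8 make up a ring of six atoms at the saddle point.

How high should this be? The forecaster reasoned that two strong bonds from carbon to hydrogen would have to be largely broken before the new bonds give much back. It reasoned that coupling the skeletal shift to the loss of hydrogen should add to the cost. The forecaster thought that the carbonyl group and the nitrogen lone pair would help only slightly. For the geometry it expected C8-H8 to be stretched a good deal, and it expected H1-H8 to be near its final length.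

For the climb the calculation gives an 81.3 kcal/mol barrier above the reactant. On the barrier: the blind forecast of 85.0 kcal/mol for the barrier lies 3.7 kcal/mol over the calculated value. For the balance of the two sides the calculation gives a reaction energy that comes to -1.0 kcal/mol. The way back has an 82.3 kcal/mol reverse barrier above the products' complex.

Next question: what does the saddle point look like? The calculation gives 1.00 Å for H1-H8 and 1.94 Å for C8-C3 and 1.44 Å for C8-H8 and 2.12 Å for N6-C3 and 1.65 Å for C1-H1 at the transition state. For reference, the calculation puts C8-H8 at 1.10 Å in the reactant and N6-C3 at 1.52 Å. On the new bond between the hydrogens: the blind forecast of 1.00 Å for H1-H8 at the transition state is exactly the calculated value and counts as a hit. On the bond from C8 to its hydrogen: the forecast of 1.55 Å for C8-H8 is 0.11 Å longer than the calculated value and counts as a hit.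

How far has the bonding changed there? In bond-order terms, the several forming and breaking bonds have made 50% of their change in bond order on average, and the transition state is central. The mode itself shows a single imaginary frequency of 1570i cm-1.

In short: a barrier of 81.3 kcal/mol above the reactant at B97-D3/def2-mSVP; H1-H8 at 1.00 Å and C8-C3 at 1.94 Å and C8-H8 at 1.44 Å and N6-C3 at 2.12 Å and C1-H1 at 1.65 Å at the transition state.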